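`COc1ccccc1[C:3]([CH2:7][CH2:5][CH:9]=[CH2:1])=[CH2:8]`

An ortho-methoxyphenyl ring sits on C3, and that is the only group on the reacting chain. C3 also carries a double bond to the methylene end C8 and a single bond to C7. From C7 the chain runs through C5 to C9, and C9 is double-bonded to the methylene end C1. The reaction as drawn is `COc1ccccc1[C:3]([CH2:7][CH2:5][CH:9]=[CH2:1])=[CH2:8]>>COc1ccccc1[C:3](=[CH2:7])[CH2:8][CH2:1][CH:9]=[CH2:5]`. The step drawn here, read from left to right, is a Cope rearrangement. The molecules on the two sides of this step are the same, though atoms have changed places: the step is degenerate. Reading the two sides, C1-C8 forms and C5-C7 breaks. C9-C5 rises to a double bond and C7-C3 rises to a double bond. C1-C9 drops to a single bond and C3-C8 drops to a single bond. At the transition state the reacting atoms form a ring of six atoms with a boat shape.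

The forecaster reasoned that the aryl group on C3 should favour neither C7 nor C8. It argued that the aryl group should lend C3 some radical-accepting character and bring the barrier down somewhat. The methoxy group was thought to change little. The forecaster reasoned that its barrier estimate should start from a parent boat-type value and sit a little below it for the aryl group. It reasoned that a degenerate step with a symmetrically placed substituent should make the two bonds change together. The transition state should then lie at the midpoint of the path, and the path should run as one continuous stage with no hidden intermediate.

Now to the path. Unless something else is named, barriers are counted from the minimum at the reactant end of the path and given in electronic energy, in the gas phase, at B3LYP-D3(BJ)/def2-SVP. By bond order is meant the Wiberg bond order in the IAO basis, by charge the IAO charge. Near the top of the climb, the bonds to watch are C1-C8 and C5-C7: at 49% of the stretch of the path in which the bonds change, the electronic energy at B3LYP-D3(BJ)/def2-SVP in the gas phase is 38.9 kcal/mol above the minimum at the reactant end of the path, with C1-C8 at 2.17 Å (bond order 0.42), C5-C7 at 2.15 Å (0.45).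

Where does the transition state lie? The transition state lies at 51% of the stretch of the path in which the bonds change. The blind forecast that the transition state would be central holds: the two forming and breaking bonds have made 51% of their change in bond order at the transition state, on average: by that measure (under 40% early, over 60% late) it is central; where it lies on the way, in per cent of the stretch, is another measure.

How high is the climb? The calculation gives a barrier of 45.5 kcal/mol in electronic energy above the minimum at the reactant end of the path at ωB97M-V/def2-TZVP//B3LYP-D3(BJ)/def2-SVP in the gas phase. Beside it stands a barrier of 39.0 kcal/mol in electronic energy above the minimum at the reactant end of the path at B3LYP-D3(BJ)/def2-SVP in the gas phase. The blind forecast of 40.0 kcal/mol for the barrier in electronic energy above the minimum at the reactant end of the path at B3LYP-D3(BJ)/def2-SVP in the gas phase came out 1.0 kcal/mol too high, which counts as a hit.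

As for the sequence of the two bonds, the blind forecast that the two bonds would change together along the path is left without a verdict here. The forecast that the path would run in one stage holds: along the path the bonds change in one stage.

Over the top, look again at C1-C8 and C5-C7: at 76% of the stretch of the path in which the bonds change, the electronic energy at B3LYP-D3(BJ)/def2-SVP in the gas phase is 30.0 kcal/mol above the minimum at the reactant end of the path, with C1-C8 at 1.87 Å (bond order 0.79), C5-C7 at 2.41 Å (0.14). At 76% of that stretch the path is not yet at its end: the energy there lies 26.1 kcal/mol above the minimum at the product end of the path. The calculation puts the whole step at a reaction energy that comes to 3.9 kcal/mol in electronic energy between the minima at the two ends of the path at B3LYP-D3(BJ)/def2-SVP in the gas phase.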